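How far apart do two kinds of calculation put the barrier of this step, and what do I allow for on a next step of its kind?

Let us start with the groups at the reacting atoms in the drawing: `C/[N+:3]([CH2-:1])=[CH:6]/C#N.CO/[CH:2]=[CH:8]/C>>CO[C@@H:2]1[CH2:1][N:3](C)[C@H:6](C#N)[C@H:8]1C`. As drawn, from left to right, this step is a 1,3-dipolar cycloaddition of an azomethine ylide to an alkene.

Take the ylide `[CH2-:1]/[N+:3](C)=[CH:6]\C#N` as you see it. Its reacting chain has three atoms: C1, N3 and C6. C1 is a methylene end with two hydrogens, and it carries the formal negative charge. N3, in the middle, carries the formal positive charge and a methyl group, and a double bond runs from it to C6. C6 bears one hydrogen and a cyano group.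

Now the alkene `C/[CH:8]=[CH:2]/OC`. Its double bond joins C2 and C8. C2 bears one hydrogen and a methoxy group, attached through its oxygen. C8 bears one hydrogen and a methyl group. As drawn, the methoxy and methyl groups stand trans across the double bond.

The two ends of the ylide, C1 and C6, are the atoms that bond to the alkene. Two bonds form: C1-C2 joins the methylene end to the carbon with the methoxy group, and C6-C8 joins the carbon with the cyano group to the carbon with the methyl group. C8-C2 and N3-C6 each drop to a single bond.

What is new in the product is a five-membered ring of four carbons and one nitrogen. The formal charges are gone, N3 is a neutral ring nitrogen with its methyl group, and C2, C6 and C8 are stereocentres with the configurations drawn.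

Gas phase, electronic energies, barriers from the separated molecules; the geometries come from B3LYP-D3(BJ)/def2-SVP. The transition state computed for this step is the endo one. Endo and exo go by the alkene's methyl group here, and not by its ether group. 4.7 kcal/mol at B3LYP-D3(BJ)/def2-SVP, 8.8 kcal/mol at ωB97M-V/def2-TZVP: this step's barrier moves by +4.1 kcal/mol between the two. Among the 61 steps of its class computed alike the median move is +3.5 kcal/mol; between +2.9 kcal/mol and +4.7 kcal/mol lie eight of ten: this step lies inside that span. For a next step of this class computed alike: add the class's median to the barrier at B3LYP-D3(BJ)/def2-SVP and allow for 1.2 kcal/mol: so near the sum came to the barrier at ωB97M-V/def2-TZVP in eight of ten or more of these steps. For this step too the sum came within the allowance: 8.2 kcal/mol, 0.6 kcal/mol from its barrier at ωB97M-V/def2-TZVP.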